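`CC(C)[CH2:1][C:6]1([N+:7](=[O:2])[O-:8])CCCC1`

H1-O8, H1-C1 and C6-N7 are the bonds to track in `CC(C)[CH2:1][C:6]1([N+:7](=[O:2])[O-:8])CCCC1>>CC(C)[CH:1]=[C:6]1CCCC1.[N:7](=[O:2])[OH:8]`. As drawn, from left to right, this step is a five-centre loss of nitrous acid from a nitroalkane.

Left side, one molecule: `CC(C)[CH2:1][C:6]1([N+:7](=[O:2])[O-:8])CCCC1`. Note to self, start at C6, a member of a five-membered carbon ring. It carries no hydrogen: its four bonds go to two ring carbons, to N7 of the nitro group and to C1 of the side chain. C1 is a methylene carbon, bearing H1, a second hydrogen and an isopropyl group. In the nitro group, N7 has the formal positive charge, O2 is drawn double-bonded to it, and O8 is drawn single-bonded with the formal negative charge.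

Right side, two molecules. One is the alkene `CC(C)[CH:1]=[C:6]1CCCC1`, where C1 carries the isopropyl group and one hydrogen, and C6 carries its two ring carbons. The other is nitrous acid, `[O:2]=[N:7][OH:8]`, with O2 double-bonded to N7 and O8 bearing the former H1; both formal charges are gone from the drawing.

H1-O8 is the new bond. H1-C1 is lost, and C6-N7 is lost as well, which cuts the nitro group away from the ring carbon. C1-C6 rises to a double bond.

Both levels are run on one set of geometries, from B3LYP-D3(BJ)/def2-SVP; the energies are electronic, in the gas phase; each reaction energy is taken between the separate, relaxed molecules of the two sides. The reaction energy of this step is 19.8 kcal/mol at B3LYP/def2-SVP, 27.2 kcal/mol at B3LYP-D3(BJ)/def2-SVP; the shift is +7.4 kcal/mol. Over 94 counted steps of this class, shifts run from +4.0 kcal/mol to +7.0 kcal/mol in eight cases of ten, with a median of +5.4 kcal/mol; not among those counted, this step lies over that span. For a further step of this class, add 5.4 kcal/mol to its reaction energy at B3LYP/def2-SVP to estimate the one at B3LYP-D3(BJ)/def2-SVP, give or take 1.6 kcal/mol, as far as that span reaches from the median; the margin tells how well the one level can stand in for the other in this class, not how accurate either is. On this step: 19.8 kcal/mol plus 5.4 kcal/mol gives 25.2 kcal/mol; at B3LYP-D3(BJ)/def2-SVP the calculation gives 27.2 kcal/mol; the two values lie 2.0 kcal/mol apart, outside the margin; without the median shift the two values lie 7.4 kcal/mol apart.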